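`CCOC(=O)[C:7]([CH-:5][N+:2]#[C:9]C)=[C:3](C)[CH3:1]>>CCOC(=O)/[C:7](=[CH:5]/[N:2]=[CH:9]/C)[C:3](C)=[CH2:1]`

`C[C:9]#[N+:2][CH-:5][C:7](Oc1ccccc1)=[C:3](C)[CH3:1]>>C/[CH:9]=[N:2]/[CH:5]=[C:7](/Oc1ccccc1)[C:3](C)=[CH2:1]`

Read from left to right, both reactions drawn here are of one class: each is a [1,6] shift of hydrogen from a methyl group, cis to the dipole on the far carbon of the vinyl group, to the nitrile carbon of a C-vinyl nitrile ylide, giving a 2-azatriene.

One group separates the two structures: C7 carries an ethoxycarbonyl group in the ethoxycarbonyl member, joined through its carbonyl carbon, and a phenoxy group in the phenoxy member, joined through the ether oxygen. Everything else is shared. Each reactant is a neutral nitrile ylide. C9 bears a methyl group and is triply bonded to N2, which carries the formal positive charge. N2 is joined to C5, a carbon with one hydrogen and the formal negative charge. C5 is joined to C7, and C7 is double-bonded to C3, which bears two methyl groups. One of those methyl carbons is C1, and H1 is one of its hydrogens. Read along the chain, the atoms run C1, C3, C7, C5, N2, C9.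

The bond changes are the same in both members. H1-C9 forms and H1-C1 breaks, so the hydrogen passes from one end of the chain to the other. C1-C3 rises to a double bond, C7-C5 rises to a double bond, and C3-C7 drops to a single bond. The varied group stands on C7, inside the chain, two bonds from C1 and three from C9; C7 itself takes no part in the bonds to H1.

Products: the azatriene `[CH2:1]=[C:3](C)/[C:7](=[CH:5]\[N:2]=[CH:9]\C)C(=O)OCC` for the ethoxycarbonyl member and `[CH2:1]=[C:3](C)/[C:7](=[CH:5]\[N:2]=[CH:9]\C)Oc1ccccc1` for the phenoxy member, both neutral, with C9 now bearing the former H1, its methyl group and a double bond to N2.

Each structure is optimised at B3LYP-D3(BJ)/def2-SVP, and the harmonic frequencies are computed on it at the same level; the level and the medium stay the same throughout: B3LYP-D3(BJ)/def2-SVP, in the gas phase; two barriers that lie 1.0 kcal/mol or less apart count as too close to call; both members' barriers are counted from the reactant at its lowest located minimum; a free energy here means 298.15 K and an ideal gas at 1 atm for every molecule.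

The ethoxycarbonyl member's barrier stands at 8.5 kcal/mol and the phenoxy member's at 13.4 kcal/mol in electronic energy; the gap is 4.9 kcal/mol, and the lower barrier is the ethoxycarbonyl member's.

In free energy one finds a barrier of 8.1 kcal/mol for the ethoxycarbonyl member and of 13.4 kcal/mol for the phenoxy member; between the two lies a gap of 5.3 kcal/mol, the ethoxycarbonyl member being the lower.

The change from electronic energy to free energy moves the ethoxycarbonyl member's barrier by -0.4 kcal/mol and the phenoxy member's by 0.0 kcal/mol; with its sign, as the phenoxy member's barrier less the ethoxycarbonyl member's, the gap reads +4.9 kcal/mol and then +5.3 kcal/mol: a move of 0.4 kcal/mol.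

With 162 pairs of 148 reactions of this class counted, barriers move by 0.7 kcal/mol in the median, gaps by 0.4 kcal/mol, each taken without its sign; in eight of ten pairs the gap moves by 0.8 kcal/mol at most; of the 55 pairs with a called gap in electronic energy the order is the same in free energy for 45, the other way round for none and too close to call for 10; this pair is one of those counted.

As for a further pair of this class, the gap in electronic energy stands for the gap in free energy, give or take 0.8 kcal/mol in eight cases of ten; a barrier by itself moves by 0.7 kcal/mol in the median, more than a gap (0.4 kcal/mol) but less than twice as far; none of these numbers says how accurate the harmonic treatment is.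

Here the gap moves by 0.4 kcal/mol, which is within the allowance of 0.8 kcal/mol; and the order stands: the lower barrier is the ethoxycarbonyl member's in electronic energy and in free energy.

How often such an estimate holds was counted on some computed cases of the class; for further cases it may hold less often.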